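The lactone `O=[C:6]1[CH2:5][C@@H:9](C2CC2)[O:7]1` is a four-membered ring of C6, C5, C9 and O7. C6 is the carbonyl carbon, and it bears the only oxygen outside the ring. C5 is a methylene group between C6 and C9. O7 is the ring oxygen, joined to C6 on one side and to C9 on the other, so the ring is a cyclic ester. C9 carries one hydrogen and a cyclopropyl group, and as drawn it is the one stereocentre of the molecule. The reaction as drawn is `O=[C:6]1[CH2:5][C@@H:9](C2CC2)[O:7]1>>O=[C:6]=[O:7].C1CC1[CH:9]=[CH2:5]`. The two sides can be compared atom by atom: C6 stands between O7 and the carbonyl oxygen in carbon dioxide `O=[C:6]=[O:7]`, and C5 and C9 make up the alkene `[CH2:5]=[CH:9]C1CC1`. The ring thus comes apart across two opposite bonds: C5-C6 breaks and C9-O7 breaks, which leaves the pair C6 and O7 on one side and the pair C5 and C9 on the other. No new connection between atoms arises anywhere in the step: each of the two pairs is already bonded in the ring, and what changes inside a pair is the bond order. No hydrogen changes its place: C5 keeps its two hydrogens and becomes the methylene end of the alkene, and C9 keeps its hydrogen and its cyclopropyl group. The three-membered ring of that group stays intact on both sides of the arrow, so the cyclopropyl group stands directly on the double bond of the product. The alkene has no stereocentre. Everything in this step therefore happens at the four ring atoms, and the question is how high a barrier stands over that cleavage.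

Energies are electronic, at B3LYP-D3(BJ)/def2-SVP; the barrier is counted from the minimum at the reactant end of the path; each number in a solvent rests on single points at the gas-phase geometries and is set against the gas phase; 0.5 kcal/mol or less counts as about the same. For this cleavage of the ring the calculation finds a barrier of 32.7 kcal/mol in the gas phase. The conductor-like model lowers the barrier by 5.4 kcal/mol in acetonitrile and lowers it by 2.8 kcal/mol in toluene. SMD lowers the barrier by 4.7 kcal/mol in acetonitrile and lowers it by 2.2 kcal/mol in toluene. For acetonitrile SMD leaves the barrier 0.7 kcal/mol above the conductor-like model's, the larger of the two gaps between the models. Charges are IAO charges. The labelled atoms are C5, the methylene carbon; C6, the carbonyl carbon; O7, the ring oxygen; and C9, the ring carbon with the cyclopropyl group; at them C5-C6 and C9-O7 break, C5-C9 rises to a double bond and O7-C6 rises to a double bond. Signs aside, the labelled atoms bear 0.26 e more charge at the transition state than at the reactant end of the path. Of every 100 steps computed alike whose labelled atoms bear over 0.10 e more charge, signs aside, at the transition state, acetonitrile in the conductor-like model lowers the barrier in 64, leaves it about the same in 20 and raises it in 16: this step is one of the 64 with the lower barrier; in SMD acetonitrile lowers this step's barrier.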